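`C=[CH:9][O:3][C:8](=C)[NH:4]C`

Groups first: O3 carries a vinyl group through C9, and C8 carries O3, a methylene end and N4, which itself holds a methyl group and a hydrogen. The reaction as drawn is `C=[CH:9][O:3][C:8](=C)[NH:4]C>>C=[CH:9][NH:4]C.C=[C:8]=[O:3]`. The class of this step gathers steps that start from one molecule, drawn from two public data sets and recomputed alike, in each of which, as here, a carbon-nitrogen bond forms, a carbon-nitrogen bond breaks, a carbon-oxygen bond breaks and a carbon-oxygen single bond becomes a double bond. Of a structure only the changing bonds, and which of them have an atom in common, decide on membership; 10 non-hydrogen atoms is the largest member's size.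

The reactant is an open chain, with C9 as the inner carbon of the vinyl group, O3 linking C9 to C8, and N4 on C8. C9 has one hydrogen, N4 has one hydrogen and C8 has none. O3 and N4 both sit on C8, and the vinyl group sits on O3. Two molecules come out of this one. N4-C9 forms. C9-O3 breaks, and N4-C8 breaks. C8-O3 rises to a double bond. At the saddle point the reacting atoms N4, C8, O3 and C9 form a ring of four atoms. New in the products: N4 now bears the vinyl group through C9, giving a vinylamine with the methyl group and hydrogen on N4. C8 now bears two double bonds, one to O3 and one to the methylene carbon, giving ketene, with O3 as its terminal atom.

Electronic energies in the gas phase, barriers from the minimum at the reactant end of the path; both levels on geometries from B3LYP-D3(BJ)/def2-SVP. The barrier of this step: 53.6 kcal/mol at M06-2X/def2-TZVP; 51.4 kcal/mol at ωB97M-V/def2-TZVP; the move, -2.2 kcal/mol. Of its class 128 steps are computed alike: for them that move has a median of -2.5 kcal/mol, and eight of ten lie between -3.8 kcal/mol and -1.5 kcal/mol: this step lies inside that span. For a next step of this class computed alike, add the class's median to its barrier at M06-2X/def2-TZVP and allow 1.3 kcal/mol either way for the barrier at ωB97M-V/def2-TZVP: of the steps counted, eight of ten or more bear that out. Taken as it is, this step's barrier at M06-2X/def2-TZVP misses the one at ωB97M-V/def2-TZVP by 2.2 kcal/mol; adding the median gives 51.1 kcal/mol and leaves 0.3 kcal/mol: within the allowance. This step is one of the 128 steps counted.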